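Which bonds have to be made here, and which broken? You read them off the reaction as drawn: `COC(=O)[c:6]1[n:8][n:10][cH:2][n:9][n:7]1.CC(C)(C)[C:4]#[CH:1]>>COC(=O)[C@:6]12[N:8]=[N:10][C@H:2]([N:9]=[N:7]1)[C:4](C(C)(C)C)=[CH:1]2`. The step drawn here, read from left to right, is a Diels-Alder reaction of an azine with an alkyne.

Two bonds are new on the product side: C6-C1 and C2-C4. And which are gone? No pair of atoms drawn as bonded on the left loses its link altogether; what you see instead are changes of bond type. In the ring, C6-N7, C6-N8, N9-C2 and N10-C2 each drop to a single bond, while N7-N9 and N8-N10 each rise to a double bond. C1-C4 is a triple bond on the left and a double bond on the right.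

What are these molecules? The first, `COC(=O)[c:6]1[n:8][n:10][cH:2][n:9][n:7]1`, is a tetrazine, a six-membered ring of four nitrogen atoms and two carbon atoms. Its two carbons, C6 and C2, stand across the ring from each other, with a pair of nitrogen atoms on either side. C6 carries a methyl ester group, and C2 carries a hydrogen. The second, `[CH:1]#[C:4]C(C)(C)C`, is a terminal alkyne: C1 carries a hydrogen, and C4 carries a tert-butyl group.

On the right you have one molecule, `COC(=O)[C@:6]12[CH:1]=[C:4](C(C)(C)C)[C@H:2]([N:10]=[N:8]1)[N:9]=[N:7]2`, and it is bicyclic. Where are the ring junctions? They are C6 and C2, linked by three bridges of two atoms each: N8-N10, N7-N9 and C1-C4. C6 now has four neighbours: N7, N8, C1 and the ester carbon. C2 has N9, N10, C4 and its hydrogen.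

Reaction energies are differences between the separate, relaxed molecules of the two sides; the energies are electronic, in the gas phase; one set of geometries, optimised at B3LYP-D3(BJ)/def2-SVP, serves both levels. This step's reaction energy is -45.6 kcal/mol at B3LYP-D3(BJ)/def2-SVP and -40.4 kcal/mol at B3LYP-D3(BJ)/def2-TZVP: the reaction energy shifts by +5.2 kcal/mol. For this class (182 counted steps), shifts run from +4.1 kcal/mol to +6.1 kcal/mol in eight cases of ten, with a median of +5.2 kcal/mol; this step is among those counted and lies inside that span. As to a further step of the class, its reaction energy at B3LYP-D3(BJ)/def2-SVP plus 5.2 kcal/mol stands for the one at B3LYP-D3(BJ)/def2-TZVP, with a margin of 1.1 kcal/mol, that span's farthest reach from its median; the margin is on the shift between the two levels alone, not on how accurate either level is. Worked on this step, -45.6 kcal/mol plus 5.2 kcal/mol makes -40.4 kcal/mol: the value at B3LYP-D3(BJ)/def2-TZVP, to the tenth; if the 5.2 kcal/mol is left out, the gap comes to 5.2 kcal/mol.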